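`COC(=O)CC[CH:5]=[O+:1][BH-:3](C)C`

In the reactant, B3 carries two methyl groups, the hydrogen H3 and the oxygen O1. O1 is doubly bonded to C5, and C5 carries one hydrogen and a chain of two methylene groups that ends in the ester group. O1 bears a formal positive charge and B3 a formal negative one. The step as drawn is `COC(=O)CC[CH:5]=[O+:1][BH-:3](C)C>>COC(=O)CC[CH2:5][O:1][B:3](C)C`. Across the arrow, H3-C5 forms, B3-H3 breaks, and C5-O1 drops to a single bond. The step drawn here, read from left to right, is a hydride shift from boron to carbon in the Lewis adduct of a borane and a carbonyl compound.

From these structures one would expect the hydride to pass from an anionic boron to a carbon activated by the positively charged oxygen. The forecaster reasoned that donor and acceptor would be held in close proximity. The forecaster reasoned that the two methyl groups would make the boron a better hydride donor and lower the barrier. The forecaster judged that a weak boron-hydrogen bond and a carbon-oxygen pi bond would give way to a strong carbon-hydrogen bond and a very strong boron-oxygen bond. It expected the charge separation of the adduct to vanish. It thought this exchange would carry the step downhill from the adduct.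

How high is the climb? Barriers are counted from the reactant at its lowest located minimum; unless something else is named they are given in electronic energy, in the gas phase, at ωB97M-V/def2-TZVP//B3LYP-D3(BJ)/def2-SVP. The calculation finds a 12.4 kcal/mol barrier in electronic energy above the reactant at its lowest located minimum at ωB97M-V/def2-TZVP//B3LYP-D3(BJ)/def2-SVP in the gas phase for this step. The blind forecast of 8.0 kcal/mol for the barrier in electronic energy above the reactant at its lowest located minimum at ωB97M-V/def2-TZVP//B3LYP-D3(BJ)/def2-SVP in the gas phase lies 4.4 kcal/mol under the calculated value.

A second starting point lies on the path itself. The saddle point carries an 11.5 kcal/mol barrier in electronic energy above the minimum at the reactant end of the path at ωB97M-V/def2-TZVP//B3LYP-D3(BJ)/def2-SVP in the gas phase.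

The geometries can stay as they are while the method changes. With the saddle point and the minima on both sides kept as optimised at B3LYP-D3(BJ)/def2-SVP, the barrier in electronic energy above the reactant at its lowest located minimum in the gas phase comes to 12.7 kcal/mol at B3LYP-D3(BJ)/def2-SVP, 12.8 kcal/mol at M06-2X/6-31G(d), 12.3 kcal/mol at ωB97X-D/def2-TZVP and 12.4 kcal/mol at ωB97M-V/def2-TZVP. One comparison starts from the geometry's own level: in electronic energy in the gas phase, the change from B3LYP-D3(BJ)/def2-SVP to M06-2X/6-31G(d)//B3LYP-D3(BJ)/def2-SVP moves the barrier, counted from the reactant at its lowest located minimum, by 0.1 kcal/mol, which counts as about the same. In a second comparison, in electronic energy in the gas phase, the change from B3LYP-D3(BJ)/def2-SVP to ωB97X-D/def2-TZVP//B3LYP-D3(BJ)/def2-SVP moves the barrier, counted from the reactant at its lowest located minimum, by 0.4 kcal/mol, which counts as about the same.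

Continuum media come last, with four models in all. Going from the gas phase to a conductor-like polarizable continuum model of toluene at B3LYP-D3(BJ)/def2-SVP, in electronic energy, raises the barrier, counted from the reactant at its lowest located minimum, by 1.4 kcal/mol. In the second treatment of that medium, going from the gas phase to the SMD (solvation model based on density) continuum model of toluene at B3LYP-D3(BJ)/def2-SVP, in electronic energy, raises the barrier, counted from the reactant at its lowest located minimum, by 1.6 kcal/mol. Turning to a second medium, going from the gas phase to a conductor-like polarizable continuum model of acetonitrile at B3LYP-D3(BJ)/def2-SVP, in electronic energy, raises the barrier, counted from the reactant at its lowest located minimum, by 2.5 kcal/mol. With the other model of that medium, going from the gas phase to the SMD (solvation model based on density) continuum model of acetonitrile at B3LYP-D3(BJ)/def2-SVP, in electronic energy, raises the barrier, counted from the reactant at its lowest located minimum, by 3.2 kcal/mol.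

The step leads to the alkoxy-substituted borane `COC(=O)CCCOB(C)C`. The path ends with a reaction energy of -45.0 kcal/mol in electronic energy between the minima at the two ends of the path at ωB97M-V/def2-TZVP//B3LYP-D3(BJ)/def2-SVP in the gas phase. The geometry's level gives a reaction energy of -44.5 kcal/mol in electronic energy between the minima at the two ends of the path at B3LYP-D3(BJ)/def2-SVP in the gas phase. The calculation also gives a reaction energy of -44.4 kcal/mol in electronic energy between the separate, relaxed molecules of the two sides at ωB97M-V/def2-TZVP//B3LYP-D3(BJ)/def2-SVP in the gas phase. The blind forecast of -32.0 kcal/mol for the reaction energy in electronic energy between the separate, relaxed molecules of the two sides at ωB97M-V/def2-TZVP//B3LYP-D3(BJ)/def2-SVP in the gas phase lies 12.4 kcal/mol over the calculated value.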